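`CO/[CH:3]=[CH:1]/[CH:5]=[CH:8]/COC/[CH:9]=[CH:6]/OC`

A methoxy group sits on C3 and another on C6, each on an alkene carbon at an outer end of the open chain, and the reaction as drawn is `CO/[CH:3]=[CH:1]/[CH:5]=[CH:8]/COC/[CH:9]=[CH:6]/OC>>CO[C@@H:3]1[CH:1]=[CH:5][C@@H:8]2COC[C@H:9]2[C@@H:6]1OC`. The step drawn here, read from left to right, is an intramolecular Diels-Alder reaction.

Reactant and partners lie in the same molecule. The diene has its double bonds at C3-C1 and C5-C8, with C1-C5 as the single bond between them, and its two termini are C3 and C8. C3 bears the methoxy group and one hydrogen; C8 bears one hydrogen and a methylene group. That methylene is bonded to an ether oxygen, and a second methylene links this oxygen to C9. The dienophile is the double bond C6-C9: C9 bears one hydrogen and the second methylene, and C6 bears one hydrogen and the other methoxy group. A tether of three atoms, methylene, oxygen and methylene, therefore joins C8 to C9. Each of the three double bonds is drawn with its chain substituents on opposite sides.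

Two bonds form: C3-C6 forms between the two methoxy-bearing carbons, and C8-C9 forms between the two tether-bearing carbons. C3-C1, C5-C8 and C6-C9 each drop to a single bond, and C1-C5 rises to a double bond. The product `CO[C@@H:3]1[CH:1]=[CH:5][C@@H:8]2COC[C@H:9]2[C@@H:6]1OC` has a new six-membered carbocycle, which shares C8 and C9 with a new five-membered ring containing the ether oxygen. C3 and C6 are now neighbouring ring carbons, each bearing a methoxy group and one hydrogen.

The geometries come from B3LYP-D3(BJ)/def2-SVP; the barriers, electronic energies in the gas phase, count from the reactant at its lowest located minimum. -8.0 kcal/mol: by so much this step's barrier moves from B3LYP/def2-SVP, 37.9 kcal/mol, to B3LYP-D3(BJ)/def2-SVP, 29.9 kcal/mol. Eight of ten of the 329 steps of its class computed alike show a move between -9.0 kcal/mol and -4.6 kcal/mol, with a median of -7.3 kcal/mol: this step lies inside that span. Add the class's median to a barrier at B3LYP/def2-SVP: in eight of ten or more of these steps the sum lay within 2.7 kcal/mol of the barrier at B3LYP-D3(BJ)/def2-SVP; on a next step of the class allow for as much. On this step itself 37.9 kcal/mol with the median added gives 30.6 kcal/mol, 0.7 kcal/mol from the 29.9 kcal/mol at B3LYP-D3(BJ)/def2-SVP: within that allowance.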